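Two alkenes meet one dipole, and the drawn structures show where they part. In the 1,3-dioxolan-2-yl member the reaction runs `[CH:4]#[N+:8][NH-:3].C[C:9](C)=[CH:6]C1OCCO1>>C[C:9]1(C)[NH:3][N:8]=[CH:4][C@H:6]1C1OCCO1`. The alkene carbon C9 carries two methyl groups, and C6 carries one hydrogen and the 1,3-dioxolan-2-yl group, attached through the ring carbon that stands between the two ring oxygens. The methoxymethyl member has the alkene `COC[CH:6]=[C:9](C)C`: C9 again bears two methyl groups, and C6 now carries a methylene group joined to a methoxy oxygen. The partner in both is `C#[N+][NH-]`.

Which atoms react? C4 and N3 are the two ends of the partner, with N8 between them. The new bonds are C4-C6 and N3-C9, C4-N8 drops from a triple to a double bond, and C6-C9 drops to a single bond. Closing both new bonds gives a five-membered ring of C4, N8, N3, C9 and C6. The group that differs stands directly on C6, an atom that gains a bond. The two methyl groups on C9 are common to both members.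

What should the difference at C6 do? The forecaster reasoned that the two oxygens on the carbon attached to C6 would draw electron density out of the double bond. That pull should make C6 a better partner for the carbon end of the dipole, C4. The forecaster pictured the two ring oxygens near the hydrogen on N3, where they would stabilise the transition state electrostatically. In the methoxymethyl member the forecaster expected a weaker pull across the methylene spacer and only one oxygen for such a contact. The forecaster expected the branching at the carbon on C6 to add some repulsion as C4 closes on C6. The forecaster judged that the pull and the oxygen contact would outweigh that repulsion. It concluded that the 1,3-dioxolan-2-yl member would have the lower barrier, and it guessed how large the gap would be.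

Energies are given in electronic energy at ωB97M-V/def2-TZVP//B3LYP-D3(BJ)/def2-SVP in the gas phase and a barrier is counted from the separated molecules, unless something else is named. The blind forecast that the 1,3-dioxolan-2-yl member would have the lower barrier holds: the barrier in electronic energy above the separated molecules at ωB97M-V/def2-TZVP//B3LYP-D3(BJ)/def2-SVP in the gas phase for the 1,3-dioxolan-2-yl member, 7.3 kcal/mol, is lower than that for the methoxymethyl member, 9.6 kcal/mol. The blind forecast of 1.5 kcal/mol for the gap by which the 1,3-dioxolan-2-yl member would lie below the other, both barriers taken in electronic energy above the separated molecules at ωB97M-V/def2-TZVP//B3LYP-D3(BJ)/def2-SVP in the gas phase, came out 0.8 kcal/mol too small, which counts as a hit.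

What does the exchange at C6 do to the barrier, stated from one member to the other? The barrier in electronic energy above the separated molecules at ωB97M-V/def2-TZVP//B3LYP-D3(BJ)/def2-SVP in the gas phase of the 1,3-dioxolan-2-yl member lies 2.3 kcal/mol below that of the methoxymethyl member.

Each transition state comes next. C4-C6 is the new bond at the changed carbon, and N3-C9 is the new bond at the carbon with the two methyl groups. Charges are IAO charges and bond orders are Wiberg bond orders in the IAO basis, at B3LYP-D3(BJ)/def2-SVP. How far has each new bond come in the two members, and what charge do the four atoms C4, N3, C6 and C9 carry? The two members are about the same in the share of its change in bond order that C4-C6 has made, the share of its change in bond order that N3-C9 has made, the charge on C4, the charge on N3, the charge on C6 and the charge on C9, all at the transition state. Along the path, the transition state is early in both members.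

Where does the step end? It ends in the ring, `CC1(C)NN=C[C@H]1C1OCCO1` for the 1,3-dioxolan-2-yl member and `COC[C@@H]1C=NNC1(C)C` for the methoxymethyl member. Between the two ends of the step, the reaction energy in electronic energy between the separate, relaxed molecules of the two sides at ωB97M-V/def2-TZVP//B3LYP-D3(BJ)/def2-SVP in the gas phase for the methoxymethyl member, -70.0 kcal/mol, and that for the 1,3-dioxolan-2-yl member, -70.6 kcal/mol, are about the same.

Last comes the pair of barriers at the geometry's own level: the barrier in electronic energy above the separated molecules at B3LYP-D3(BJ)/def2-SVP in the gas phase for the methoxymethyl member, 5.5 kcal/mol, is higher than that for the 1,3-dioxolan-2-yl member, 3.4 kcal/mol.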